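`C[N@H+:8](c1ccc(Cl)cc1)[BH3-:5].C[CH:4]=[O:9]`

Reading the drawing: N8 carries a methyl group, a para-chlorophenyl ring, the hydrogen H8 and the boron B5, with a formal plus charge on N8 and a formal minus charge on B5. B5 carries H5 and two other hydrogens. C4 is the aldehyde carbon, with a methyl group, one hydrogen and a double bond to O9. The step as drawn:

`C[N@H+:8](c1ccc(Cl)cc1)[BH3-:5].C[CH:4]=[O:9]>>C[N:8](c1ccc(Cl)cc1)[BH2:5].C[CH2:4][OH:9]`

As drawn, from left to right, this step is a transfer of two hydrogens from an amine borane to a carbonyl group.

From the drawing, H5-C4 and H8-O9 form, B5-H5 and H8-N8 break, and C4-O9 drops to a single bond.

The forecaster reasoned that H5 would be hydridic and C4 electrophilic. It reasoned that H8 would be protic and O9 basic. The forecaster thought that the chlorophenyl ring would tighten the hold of B5 on H5. It expected the methyl group on C4 to dampen the electrophilicity of that carbon slightly. The barrier was expected to sit a little above that of an unsubstituted parent with a small aldehyde. The forecaster reasoned that reducing the carbon-oxygen double bond to an alcohol would be strongly downhill. It thought that making the boron-nitrogen product would cost some energy. It expected conjugation of the boron-nitrogen pi bond with the chlorophenyl ring to recover part of that cost. The forecaster concluded that the net energy should be clearly exothermic.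

Time for energies. Unless the sentence names something else, read every energy as electronic energy at ωB97M-V/def2-TZVP on geometries from B3LYP-D3(BJ)/def2-SVP in the gas phase and every barrier as measured from the separated molecules.

The calculation places this saddle point at a 5.7 kcal/mol barrier above the separated molecules, in electronic energy at ωB97M-V/def2-TZVP//B3LYP-D3(BJ)/def2-SVP in the gas phase. The blind forecast of 22.0 kcal/mol for the barrier in electronic energy above the separated molecules at ωB97M-V/def2-TZVP//B3LYP-D3(BJ)/def2-SVP in the gas phase turned out 16.3 kcal/mol too high.

That is one number for one saddle point, so next I walk through the kinds of energy. First stop is a 5.2 kcal/mol barrier above the separated molecules, in electronic energy with zero-point energy at ωB97M-V/def2-TZVP//B3LYP-D3(BJ)/def2-SVP in the gas phase. The next stop is a 4.4 kcal/mol barrier above the separated molecules, in enthalpy at ωB97M-V/def2-TZVP//B3LYP-D3(BJ)/def2-SVP in the gas phase. Then comes a 17.5 kcal/mol barrier above the separated molecules, in free energy (harmonic, 1 atm) at ωB97M-V/def2-TZVP//B3LYP-D3(BJ)/def2-SVP in the gas phase.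

Note to self on low modes: the treatment after Grimme gives each vibration an entropy between that of a harmonic oscillator and that of a free rotor, closer to the rotor the softer the vibration, while zero-point energy and enthalpy stay harmonic. Applied here, it gives an 18.1 kcal/mol barrier above the separated molecules, in free energy (low modes after Grimme, 1 atm) at ωB97M-V/def2-TZVP//B3LYP-D3(BJ)/def2-SVP in the gas phase.

The standard state is the remaining switch. The harmonic treatment now gives a 15.6 kcal/mol barrier above the separated molecules, in free energy (harmonic, 1 M) at ωB97M-V/def2-TZVP//B3LYP-D3(BJ)/def2-SVP in the gas phase. The treatment after Grimme gives a 16.3 kcal/mol barrier above the separated molecules, in free energy (low modes after Grimme, 1 M) at ωB97M-V/def2-TZVP//B3LYP-D3(BJ)/def2-SVP in the gas phase.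

Now the starting point of the count. So far everything has been counted from the separated molecules. The other zero is the complex, and there the calculation has a 16.5 kcal/mol barrier above the complex of the two partners, in electronic energy at ωB97M-V/def2-TZVP//B3LYP-D3(BJ)/def2-SVP in the gas phase. In the last kind of energy from above, the same zero gives a 16.3 kcal/mol barrier above the complex of the two partners, in free energy (low modes after Grimme, 1 M) at ωB97M-V/def2-TZVP//B3LYP-D3(BJ)/def2-SVP in the gas phase. Counted from the complex of the two partners the barrier in electronic energy at B3LYP-D3(BJ)/def2-SVP in the gas phase is 14.2 kcal/mol higher than counted from the separated molecules. One caution: in a basis of this size each partner borrows the other's basis functions once the two are close, which lowers the complex and the transition state by a few kcal/mol against the separated molecules (basis-set superposition).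

Where does the step lead? The path ends with a reaction energy that comes to -17.1 kcal/mol between the minima at the two ends of the path, in electronic energy at ωB97M-V/def2-TZVP//B3LYP-D3(BJ)/def2-SVP in the gas phase. The geometry level has a reaction energy that comes to -16.0 kcal/mol between the minima at the two ends of the path, in electronic energy at B3LYP-D3(BJ)/def2-SVP in the gas phase. The calculation also gives a reaction energy that comes to -22.2 kcal/mol between the separate, relaxed molecules of the two sides, in electronic energy at ωB97M-V/def2-TZVP//B3LYP-D3(BJ)/def2-SVP in the gas phase. The blind forecast of -15.0 kcal/mol for the reaction energy in electronic energy between the separate, relaxed molecules of the two sides at ωB97M-V/def2-TZVP//B3LYP-D3(BJ)/def2-SVP in the gas phase turned out 7.2 kcal/mol too high.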